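`C/[CH:9]=[N:8]\O.C[N:1](O)[CH3:6]`

N1-C9, C6-N8, C6-N1 and C9-N8: what has to be made and broken among these bonds in `C/[CH:9]=[N:8]\O.C[N:1](O)[CH3:6]>>C[CH:9]([N:8](O)[CH3:6])[N:1](C)O`?

What changes in this step is this: two carbon-nitrogen bonds form, a carbon-nitrogen bond breaks and a carbon-nitrogen double bond becomes a single bond; the class of this step holds steps that start from two molecules, taken from a public data set and computed anew, that share one pattern of such changes with it. In the steps of one class the same bonds change and the same ones share an atom; the members have at most 10 non-hydrogen atoms.

What are the two molecules? The first is the oxime of acetaldehyde. Its C9 carries a methyl group and one hydrogen and is double-bonded to N8, and N8 carries a hydroxy group. The second is a hydroxylamine. Its N1 carries a hydroxy group and two methyl groups, and C6 is the carbon of one of these methyl groups.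

Which label goes with which change? C6-N1 breaks and C6-N8 forms, which gives the methyl carbon C6 a bond to N1 in the reactant and a bond to N8 in the product. N1-C9 forms, joining the two molecules, and C9-N8 drops to a single bond.

Which atoms react at the saddle point? N1, C6, N8 and C9 are the reacting atoms there, and they form a ring of four atoms.

What is new in the product? C9 now bears two nitrogen atoms, N1 and N8, beside its methyl group and its hydrogen, and N8 now bears a methyl group.

The two barriers are taken from the separated molecules; one level serves throughout, B3LYP-D3(BJ)/def2-SVP in the gas phase, for geometries and harmonic frequencies too; in this class two molecules meet at the saddle point.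

At absolute zero the vibrations still hold energy, the zero-point energy; its change up to the saddle point corrects the electronic barrier.

With zero-point energy the barrier of this step reads 65.3 kcal/mol, in electronic energy 65.0 kcal/mol: they differ by the correction, +0.3 kcal/mol.

Among 102 steps of this class the correction runs from +0.1 kcal/mol to +1.9 kcal/mol in four cases of five, with +1.2 kcal/mol as its median; the step told here lies inside that range.

An estimate for a further step of the class: its electronic barrier and 1.2 kcal/mol on top, give or take 1.1 kcal/mol; at least four counted steps in five bear that out.

This step's own sum, 66.2 kcal/mol, misses the computed 65.3 kcal/mol by 0.9 kcal/mol: inside the margin. With the geometries unchanged, a better level, ωB97M-V/def2-TZVP, gives this step an electronic barrier of 72.6 kcal/mol.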